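Which bonds change between the labelled atoms of the reaction `COC(=O)[C:7]1=[C:2](c2ccccc2)[N:6](C)[C:8](=[O:9])[C:1]1=[O:10]>>COC(=O)[C:7](/[C:2](c1ccccc1)=[N:6]/C)=[C:1]=[O:10].[C-:8]#[O+:9]`, and what barrier does the step carry?

C7 bears the methyl ester group, C2 the phenyl group and N6 a methyl group. In the reactant `COC(=O)[C:7]1=[C:2](c2ccccc2)[N:6](C)[C:8](=[O:9])[C:1]1=[O:10]` these three atoms belong to a ring of five atoms, with C8 and C1 as its other two members. The ring runs C7, C2, N6, C8, C1 and back to C7, with a double bond between C7 and C2. C8 carries O9 and C1 carries O10, each as a carbonyl group, so the two carbonyl carbons stand next to each other, and N6 sits next to C8. The step drawn here, read from left to right, is a loss of carbon monoxide from a pyrrole-2,3-dione to an imidoylketene.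

Two ring bonds break in this step: N6-C8 breaks and C8-C1 breaks. C8 departs with O9 as `[C-:8]#[O+:9]`, and C8-O9 rises to a triple bond, drawn with a formal negative charge on C8 and a formal positive charge on O9. The three substituents stay on their atoms, and every other bond of the phenyl, ester and methyl groups is drawn unchanged. The ring is open in the product `C/[N:6]=[C:2](/[C:7](=[C:1]=[O:10])C(=O)OC)c1ccccc1`. N6-C2 rises to a double bond, and N6 now has two bonds to C2 and one to its methyl group. C7-C2 drops to a single bond, and C1-C7 rises to a double bond. C1 now has just two neighbours, C7 and O10, with a double bond to each, and C7 bears the ester group, C2 and C1.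

The geometries come from B3LYP-D3(BJ)/def2-SVP; the barriers, electronic energies in the gas phase, count from the reactant at its lowest located minimum. At B3LYP-D3(BJ)/def2-SVP this step's barrier is 46.0 kcal/mol, at B3LYP-D3(BJ)/def2-TZVP 40.9 kcal/mol: a move by -5.1 kcal/mol. The 125 steps of its class computed alike show -5.1 kcal/mol in the median for that change, eight of ten between -5.6 kcal/mol and -4.6 kcal/mol: this step lies inside that span. What to allow for on a next step of this class computed alike: 0.5 kcal/mol around the barrier at B3LYP-D3(BJ)/def2-SVP with the class's median added, as in eight of ten or more of these steps. For this step the sum is 40.9 kcal/mol and the barrier at B3LYP-D3(BJ)/def2-TZVP 40.9 kcal/mol: 0.0 kcal/mol apart, within the allowance; without the median added the miss is 5.1 kcal/mol; this step is one of the 125 steps counted.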